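Reading the structure first: `[N-:5]=[N+:8]=[N:9][c:2]1ncc(C=O)c[n:6]1` has an azide group on C2 of a pyrimidine ring. The chain runs N9, N8, N5, with N9 bonded to C2 and N5 at the free end. As drawn, the formal charges are plus on N8 and minus on N5. C2 has two ring nitrogens as neighbours. One is N6; the other carries no label and has no bond on the list of changes. N6 bears no substituent, and its other ring neighbour is a carbon with one hydrogen. The one further group on the ring is a formyl group, on the ring carbon three bonds from C2 and two bonds from N6. That carbon stands between the two ring carbons that carry hydrogen.

The whole step with labels: `O=Cc1cn[c:2]([N:9]=[N+:8]=[N-:5])[n:6]c1>>O=Cc1cn[c:2]2[n:9][n:8][n:5][n:6]2c1`. N6-N5 forms, joining the free end of the azide chain to the ring nitrogen next to C2. This is the one new bond, and nothing breaks. C2-N9 gains double-bond character: it is drawn single in the azide and becomes part of the new ring.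

The product is `O=Cc1cn[c:2]2[n:9][n:8][n:5][n:6]2c1`. As drawn it has two rings, a six-membered one and a five-membered one, sharing one bond. The five-membered ring holds four nitrogens and one carbon. Going round it, the atoms are C2, N9, N8, N5 and N6, and the shared bond is the one between C2 and N6. N6 now has three bonds: to C2, to N5 and to the ring carbon with hydrogen. The drawing of the product carries no formal charges. The six-membered ring keeps all its atoms, and the formyl group stays on the same ring carbon, still two bonds from N6.

For this reaction's class there is a card, counted over 38 reactions that we computed ourselves; as drawn, each is an azide-tetrazole ring closure, and each has a path that joins its two ends; all of them start from a 2-azidopyrimidine with a group at position 5. A barrier counts from the minimum at the reactant end of the path; all energies are electronic, at ωB97M-V/def2-TZVP//B3LYP-D3(BJ)/def2-SVP in the gas phase. The card's median barrier is 24.2 kcal/mol, and eight of ten of its barriers lie between 23.9 kcal/mol and 24.5 kcal/mol. How far such an estimate carries, the members show: left out in turn and given the median of the others, they are missed by 0.2 kcal/mol on the mean; for 100% of them the estimate lies within two kcal/mol. Made without this reaction, the estimate is 24.1 kcal/mol. Calculated, the barrier is 24.3 kcal/mol. Among the card's barriers this one lies inside the span that holds eight of ten. At 0.2 kcal/mol too low, the estimate's miss is about as large as the card's mean error of 0.2 kcal/mol. At the saddle point, N6-N5: between 1.93 Å and 1.94 Å in eight of ten of the card's reactions, 1.93 Å by the card's estimate, 1.93 Å in the calculation. By how far its bonds have changed, this is an early transition state.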